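`C[C:7](=[CH:4][CH-:9][N+:10](c1ccccc1)=[CH2:3])[CH3:5]`

Bonds to make and break: H5-C3 and H5-C5, in `C[C:7](=[CH:4][CH-:9][N+:10](c1ccccc1)=[CH2:3])[CH3:5]>>C[C:7](/[CH:4]=[CH:9]\[N:10](c1ccccc1)[CH3:3])=[CH2:5]`. The step drawn here, read from left to right, is a [1,6] shift of hydrogen from a methyl group, cis to the dipole on the far carbon of the vinyl group, to the methylene end of a vinyl azomethine ylide, giving an N-methyl-1-aminodiene. The reactant is neutral overall and carries two formal charges, plus on N10 and minus on C9. N10 bears a phenyl ring and is bonded to C9 by a single bond and to C3 by a double bond. C3 is the methylene end, with two hydrogens of its own. C9 bears one hydrogen and is bonded to C4. C4 bears one hydrogen and is double-bonded to C7. C7 bears two methyl groups: C5, which holds H5, and an unlabelled one. H5-C5 breaks and H5-C3 forms. In the same step C5-C7 rises to a double bond, C7-C4 drops to a single bond, C4-C9 rises to a double bond and N10-C3 drops to a single bond. The product carries no formal charges: C3 is now a methyl group on N10, C5 is a methylene end on C7, and C7 and N10 stand cis across C4-C9 as drawn. One level throughout, B3LYP-D3(BJ)/def2-SVP, gas phase, geometries and harmonic frequencies included; in this class one molecule passes through the saddle point; each barrier is taken from the reactant at its lowest located minimum. No vibration is ever at rest; what all of them keep at absolute zero is the zero-point energy, and its change enters the barrier. The electronic barrier of this step, 6.1 kcal/mol, becomes 4.5 kcal/mol with zero-point energy: the correction amounts to -1.6 kcal/mol. 127 of this class's steps give a median correction of -1.6 kcal/mol; their middle four fifths span -2.1 kcal/mol to -1.2 kcal/mol; the step told here lies inside that range. To estimate a further step of this class, take 1.6 kcal/mol off its electronic barrier and expect to be within 0.5 kcal/mol, as for at least four in five counted steps. Here: 4.5 kcal/mol with the median correction, 4.5 kcal/mol by the calculation: 0.0 kcal/mol apart, inside the margin.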